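Notes to self on the isoxazoline ring closure. What the forecaster could see: the two drawn reactants, the drawn product, the list of bonds that change, and the level and medium in which the answer was wanted. What it could not see: any number from the calculation, neither an energy nor a length nor a bond order.

The structures, so I can find my way later. The whole step is `CC(C)[C:6]#[N+:9][O-:7].C/[CH:8]=[CH:3]/Cl>>CC(C)[C:6]1=[N:9][O:7][C@@H:3](Cl)[C@@H:8]1C`. For the names, partner A is `CC(C)[C:6]#[N+:9][O-:7]`, which bears C6, O7 and N9, and partner B is `C/[CH:8]=[CH:3]/Cl`, which bears C3 and C8. In partner A the isopropyl group sits on C6, C6 is drawn with a triple bond to N9, and N9 carries the formal positive charge next to the formally negative O7. In partner B the methyl group sits on C8 and the chlorine on C3, trans across the double bond. Two bonds form: C6-C8 forms and O7-C3 forms, so a five-membered ring closes in the drawn product. In that product the chlorine-bearing carbon is attached to oxygen and the methyl-bearing carbon to the former nitrile carbon.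

Now the forecast, shortened. The forecaster reasoned that the carbon end of the dipole is the electrophilic end, so that the carbon-carbon bond should run ahead of the carbon-oxygen bond. From this it expected the carbon-carbon distance at the saddle point to be the shorter of the two forming contacts. For the barrier, the forecaster judged the chloroalkene to be an only mildly activated reaction partner. It also thought that the isopropyl group and the methyl group at the two carbons that join should push the barrier up somewhat against a simple terminal alkene. The forecaster assumed that counting from a van der Waals complex would add a further bit to the climb. On the look of the transition state, the forecaster argued that both new bonds would still be well off their product lengths while the alkene carbons would be only partly pyramidal, and it concluded that the saddle point should be of the middle kind.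

On to the calculation, geometry to begin with. The reacting atoms form a ring of five atoms at the saddle point, which has a single imaginary frequency of 419i cm-1. The carbon-carbon contact comes out as C6-C8 at 2.14 Å at the transition state, against C6-C8 at 1.52 Å at the product end of the path. On that distance, the blind forecast of 2.22 Å for C6-C8 at the transition state is 0.08 Å longer than the calculated value and counts as a hit. Then the contact to oxygen: the optimised structure has O7-C3 at 2.37 Å, and the path ends with O7-C3 at 1.39 Å at the product end of the path. The blind forecast of 2.40 Å for O7-C3 at the transition state is 0.03 Å longer than the calculated value and counts as a hit.

How far have the bonds come? A convention is needed for that: by bond order is meant the Wiberg bond order in the IAO basis, by charge the IAO charge, at B3LYP-D3(BJ)/def2-SVP. For the two new bonds, C6-C8 stands at 34% of its change in bond order at the transition state, and O7-C3 stands at 21% of its change in bond order. As an overall measure, the two forming bonds have made 27% of their change in bond order on average. The bonds already present are found as C6-N9 with a bond order of 2.09, C8-C3 with a bond order of 1.59 and N9-O7 with a bond order of 1.39. Regarding where the saddle point sits on the way, the blind forecast that the transition state would be central does not hold: this is an early transition state. Worth noting for the course of events: along the path the bonds change in one stage, and along the path C6-C8 changes before O7-C3.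

Energies next, and the convention for them: barriers are counted from the complex of the two partners; unless something else is named they are given in electronic energy, in the gas phase, at ωB97M-V/def2-TZVP//B3LYP-D3(BJ)/def2-SVP. To see where the cost arises I look at the two partners separately. Bending the dipole takes 19.7 kcal/mol of electronic energy to distort partner A into its transition-state shape at B3LYP-D3(BJ)/def2-SVP in the gas phase. The alkene takes 6.0 kcal/mol of electronic energy to distort partner B into its transition-state shape at B3LYP-D3(BJ)/def2-SVP in the gas phase. Against these stands an electronic interaction energy of -15.2 kcal/mol between the two distorted partners at the transition state at B3LYP-D3(BJ)/def2-SVP in the gas phase. Charge moves between the partners as well: partner A has taken up 0.03 e of charge at the transition state. At the far end of the path the calculation finds a -46.2 kcal/mol reaction energy in electronic energy between the minima at the two ends of the path at ωB97M-V/def2-TZVP//B3LYP-D3(BJ)/def2-SVP in the gas phase. Another functional on the same geometries yields a barrier in electronic energy above the complex of the two partners at M06-2X/6-311+G(d,p)//B3LYP-D3(BJ)/def2-SVP in the gas phase that comes to 21.7 kcal/mol. The number that was asked for is a barrier in electronic energy above the complex of the two partners at ωB97M-V/def2-TZVP//B3LYP-D3(BJ)/def2-SVP in the gas phase that comes to 20.7 kcal/mol. For my calibration, the blind forecast of 15.5 kcal/mol for the barrier in electronic energy above the complex of the two partners at ωB97M-V/def2-TZVP//B3LYP-D3(BJ)/def2-SVP in the gas phase lies 5.2 kcal/mol under the calculated value.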